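Here is the compound: `CC[O:5][c:7]1cc(Cl)c[cH:8][c:2]1-[c:6]1[c:3]([CH3:1])c(C(=O)N[C@@H]2CCC[C@H](O)C2)n[o:4]1` Start at the ethyl group and step through O5 into the benzene ring. Go round that ring past the carbon carrying chlorine, which stands opposite C2, and arrive at C2 itself. From there, cross C2-C6 into a five-membered ring, where O4 sits beside a nitrogen. Past that nitrogen comes a ring carbon carrying an amide, and the amide nitrogen sits on a cyclohexane ring with a hydroxyl group on it. That far end simply rides along while the two aromatic rings turn.

No bond forms or breaks: this is a rotation about the bond between two aromatic rings, through the flat form. Around C2-C6, C3 bears a methyl group, O4 is bare, C7 bears an ether oxygen and C8 bears a hydrogen. With these four neighbours in view, the drawing leaves several things open. OrbMol v2 (a neural network potential) supplied the energies and coordinates. How far do the rings stand from each other at rest? Which neighbours go past which on the way through? Which of the passing contacts comes tightest? What does the turn cost, and does either end come out lower?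

Take the shape first. At the saddle point C7 faces O4 and C8 faces C3. At the saddle point the twist of one ring against the other comes to 0°; it is about 55° in the first minimum and about 55° in the second minimum. At the transition state the torsion C7-C2-C6-C3 comes to 180°. At the transition state, where C7 meets O4, O5···O4 is down to 2.53 Å. Where C8 passes C3, the nearest approach is H8···H1 at 2.12 Å. Now look at the hinge itself. C2-C6 stays at 1.47 Å throughout. The angle C2-C6-O4 is 118° at all three points. Those are the geometries, and the energies come from the same calculation. The potential was fitted to ωB97M-V with def2-TZVPD. Keep the ruler for those energies in mind when reading the next lines. Counting starts at the first minimum, with gas-phase electronic energy, unless said otherwise. The turn crosses a saddle point 3.9 kcal/mol above the start in electronic energy, and the same step carries a barrier of 5.3 kcal/mol in free energy at 298 K, Grimme's treatment of low modes. The path began from a single starting conformer. Now compare the two ends of the turn. The end minus the start is 0.2 kcal/mol in electronic energy, too little to call one the lower. The free energy of the step at 298 K comes to 0.2 kcal/mol. One last note on what this walk covers. Only this passage was computed, not the one that brings C7 past C3.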